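Start with the groups that sit on and next to the reacting atoms, as the reaction is drawn: `C[Si](C)(C)C/[N:3]=[C:6](\C)[O:7][C:1](C)=O>>C[Si](C)(C)C[N:3]([C:1](C)=O)[C:6](C)=[O:7]`. The step drawn here, read from left to right, is a Mumm rearrangement. What do you see on the left? You see one open-chain molecule with no ring and no formal charge anywhere. Begin at N3. It carries one substituent, a methylene group, and that methylene carbon bears a silicon atom with three methyl groups. N3 is also joined to C6 by a double bond. And what does C6 carry? It has a methyl group and O7, which is a bridging oxygen, singly bonded to both C6 and C1. Now look at C1. It bears a methyl group and a doubly bonded oxygen that has no label, which makes C1 the carbon of an acetyl group attached to O7. So N3 and C1 are the two atoms to watch, with O7 and C6 lying on the short path between them.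

Which bonds change as you read across the arrow? N3-C1 forms and O7-C1 breaks, so the acetyl group passes from oxygen to nitrogen. C6-O7 rises to a double bond, and C6-N3 drops to a single bond. What is new on the right? N3 now bears three carbon groups: the silylated methylene group and two acetyl groups, one built on C1 and one built on C6, with O7 as the doubly bonded oxygen of C6. You have the same atoms on both sides of the arrow, so the two structures are isomers.

On geometries from B3LYP-D3(BJ)/def2-SVP throughout: electronic energies in the gas phase, with barriers from the reactant at its lowest located minimum. +1.3 kcal/mol: by so much this step's barrier moves from B3LYP-D3(BJ)/def2-SVP, 19.0 kcal/mol, to ωB97M-V/def2-TZVP, 20.3 kcal/mol. That move has a median of +1.9 kcal/mol in its class (52 steps computed alike) and runs from +0.8 kcal/mol to +2.8 kcal/mol in eight of ten: this step lies inside that span. What to allow for on a next step of this class computed alike: 1.1 kcal/mol around the barrier at B3LYP-D3(BJ)/def2-SVP with the class's median added, as in eight of ten or more of these steps. On this step itself 19.0 kcal/mol with the median added gives 20.9 kcal/mol, 0.6 kcal/mol from the 20.3 kcal/mol at ωB97M-V/def2-TZVP: within that allowance; with nothing added the two barriers lie 1.3 kcal/mol apart; this step is one of the 52 steps counted.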